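The first thought of the forecaster on seeing `CCOC(c1c(nc2n(nc(C)c2c1/[NH+:3]=[C:8](/c1ccc(cc1)F)C)CC)C)=O.c1c[nH:9][c:1]([cH:4]1)C.c1cc(OP(Oc2ccccc2)([O-])=O)ccc1>>Fc1ccc([C@@:8]([C@H:4]2C=C[NH+:9]=[C:1]2C)([NH:3]c2c3c(n(nc3C)CC)nc(C)c2C(OCC)=O)C)cc1.O(P(Oc1ccccc1)([O-])=O)c1ccccc1` was that C4 of the pyrrole would attack C8 of the substrate.

What do the drawings themselves say? C8 carries a methyl group and a fluorophenyl ring, and it is doubly bonded to N3 in the substrate. The positive charge is drawn on N3 in the substrate and on N9 in the product. One bond is drawn as forming, C8-C4. N3-C8 falls to a single bond, C4-C1 turns into a single bond, and C1-N9 rises to a double bond. The diphenyl phosphate is drawn alike on both sides. As drawn, the step is an addition of an indole or pyrrole to an iminium ion, with a phosphate beside both.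

How high should the barrier be? The forecaster expected several features to raise it. The groups around C8 should hinder the approach of the pyrrole. The fluoroaryl ring was thought to stabilise the cation by conjugation and to make it a milder electrophile. The forecaster reasoned that the phosphate would stay tightly bound to the hydrogen on N3 and would damp the electrophilicity of C8. Attack at a beta position such as C4 should be harder than attack at an alpha position, and the pyrrole ring should cease to be aromatic.

What would work the other way? The forecaster judged the pyrrole to be very electron-rich. It reasoned that the phosphate could bind the hydrogen on N9 and could organise the three partners. The forecaster concluded that the two sides would balance into a single figure for the barrier.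

What should the new bond look like at the transition state? The forecaster pictured a somewhat late transition state. It inferred that C8-C4 would be well formed there and would stay clearly longer than a normal single bond.

Now the calculation, and the energy comes first. Both geometries and energies were obtained with OrbMol v2, which is a neural network potential. As for the energies, the scale is gas-phase free energy (low modes after Grimme, 298 K, 1 atm), from the path's first minimum, where nothing else is named; at the start of the path the molecules form a single complex. The step carries a 26.9 kcal/mol barrier. The blind forecast of 18.0 kcal/mol for the barrier lies 8.9 kcal/mol under the calculated value. The same step has a reaction energy of 20.6 kcal/mol, from start to end of the path, with the products still together as an ion pair. The path began from a single starting conformer.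

What do the bonds show at the saddle point? Wiberg bond orders were taken from GFN2-xTB. The computation yields a C8-C4 bond order of 0.46 in the transition structure, beside an N3-C8 bond order of 1.23. Within the pyrrole ring, the same structure has a C4-C1 bond order of 1.21 and a C1-N9 bond order of 1.44.

One question remains, the length of the new bond. The optimised structures show C8-C4 of length 1.60 Å in the path's last minimum and C8-C4 measuring 2.00 Å in the transition structure. The guess of 2.05 Å for C8-C4 is 0.05 Å longer than the calculated value. The potential imitates ωB97M-V in def2-TZVPD. The energy of the saddle point was raised by four tenths of a kcal/mol, a correction fitted to DFT on similar steps.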